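Let us begin with what the forecaster had on the board: the structures, the bonds that change, the level and the medium. It had no computed energy, distance or bond order in front of it. We write the same drawing up here: `Clc1ccccc1/[CH:4]=[CH:6]\[O:8][CH2:5][C:9]#[CH:1]>>Clc1ccccc1[C@H:4]([CH:1]=[C:9]=[CH2:5])[CH:6]=[O:8]`.

As drawn, from left to right, this step is a propargyl Claisen-type [3,3]-sigmatropic rearrangement to an allene.

Let us read the drawing atom by atom. The chlorinated benzene ring is attached to C4, and C4 is double-bonded to C6. C6 carries O8, O8 is joined to the methylene carbon C5, and C5 is joined to C9, which is triple-bonded to the terminal carbon C1. Walking along that chain, we count six atoms, with C4 and C1 at its two ends. Now we look across to the right-hand side to see what must change. The bond C4-C1 forms and O8-C5 breaks. C6-O8 rises to a double bond, the carbonyl of the aldehyde, while C4-C6 drops to a single bond. At the other end of the chain, C5-C9 gains double-bond character and C9-C1 goes from a triple bond to a double bond of the allene. C4 becomes a tetrahedral carbon carrying the aryl ring, the allene, the aldehyde carbon and a hydrogen.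

From here we follow the forecaster. The forecaster pictured a loosely bound ring of these six atoms with both partial bonds long. The forecaster reasoned that the aryl ring on C4 would give up its conjugation with the double bond, and it thought that this would push the barrier up. The cis arrangement on the double bond should add another small penalty. Bending the alkyne toward an allene should cost something extra as well. The forecaster reasoned that the strong carbonyl bond would pay back only in the product, so it concluded that these penalties should show in the barrier. It guessed one figure for that barrier. The forecaster guessed a distance for each of the two partial bonds. It expected the ether side to sit further along because the carbon-oxygen bond should be the shorter and more polar one. The forecaster concluded that the transition state should be central, neither clearly early nor late.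

Now we turn to the calculation. The level is ωB97M-V/def2-TZVP//B3LYP-D3(BJ)/def2-SVP in the gas phase and the energies are given in electronic energy, unless something else is named; a barrier is counted from the minimum at the reactant end of the path.

For the climb out of the reactant, the calculation gives a barrier of 31.7 kcal/mol in electronic energy above the minimum at the reactant end of the path at ωB97M-V/def2-TZVP//B3LYP-D3(BJ)/def2-SVP in the gas phase. The blind forecast of 31.0 kcal/mol for the barrier in electronic energy above the minimum at the reactant end of the path at ωB97M-V/def2-TZVP//B3LYP-D3(BJ)/def2-SVP in the gas phase came out 0.7 kcal/mol too low, which counts as a hit.

For the step as a whole, we write down a reaction energy of -19.4 kcal/mol in electronic energy between the minima at the two ends of the path at ωB97M-V/def2-TZVP//B3LYP-D3(BJ)/def2-SVP in the gas phase.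

What lies between the two ends? The path runs in one stage.

Take the forming bond: the optimised structures have C4-C1 at 1.52 Å at the product end of the path and C4-C1 at 2.34 Å at the transition state. The forecast of 2.25 Å for C4-C1 came out 0.09 Å too short, which counts as a hit.

The breaking bond comes next, with O8-C5 at 1.42 Å at the reactant end of the path and then O8-C5 at 1.92 Å at the transition state. The forecast of 1.90 Å for O8-C5 came out 0.02 Å too short, which counts as a hit.

Let us go on to the look of the transition state. By bond order is meant the Wiberg bond order in the IAO basis, by charge the IAO charge, at B3LYP-D3(BJ)/def2-SVP.

The two bonds at the heart of the step show a bond order of 0.26 for C4-C1 at the transition state and a bond order of 0.44 for O8-C5. On the vinyl side of the ring, we find a bond order of 1.40 for C6-O8 and a bond order of 1.45 for C4-C6. On the alkyne side, we find a bond order of 1.40 for C5-C9 and a bond order of 2.47 for C9-C1.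

We set the charges side by side for the two atoms of the breaking bond. Oxygen has a charge of -0.32 e on O8 at the reactant end of the path and a charge of -0.41 e on O8 at the transition state. Its partner has a charge of -0.05 e on C5 at the reactant end of the path and a charge of -0.14 e on C5 at the transition state.

How far has each bond come? C4-C1 has made 26% of its change in bond order, and O8-C5 has made 54% of its change in bond order. At the transition state, C4-C1 is less advanced than O8-C5. The two forming and breaking bonds have made 40% of their change in bond order on average at the transition state. The blind forecast that the transition state would be central does not hold: the transition state is early.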